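`COc1ccc([CH2:5][C:1][Cl:7])cc1`

How far has H5 travelled from C5 towards C1 at the transition state of this step, and what does the passage cost? The step as drawn is `COc1ccc([CH2:5][C:1][Cl:7])cc1>>COc1ccc(/[CH:5]=[CH:1]\[Cl:7])cc1`. As drawn, from left to right, this step is a 1,2-shift of hydrogen in a singlet carbene.

Start with the left side. C1 is bonded to C5 and Cl7 and carries no hydrogen. C5 is bonded to C1, to H5, to a second hydrogen and to the benzene ring, whose methoxy group stands para to C5. On the right side the former H5 is bonded to C1, and C5 keeps its other hydrogen and the ring. So H5-C1 forms, H5-C5 breaks, and C5-C1 rises to a double bond, all in the same step. The atoms that act are the two carbons and the hydrogen between them. Three questions are open. What are the two partial bonds to H5 like at the saddle point? How is charge shared among these three atoms on the way there? Where does the saddle point stand between the two ends?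

Take the geometry first. The optimised saddle point has lengths of 1.42 Å for H5-C1 and 1.25 Å for H5-C5 at the transition state. For scale, the reactant end has H5-C5 measuring 1.11 Å at the reactant end of the path, and the product end has H5-C1 measuring 1.09 Å at the product end of the path. By bond order is meant the Wiberg bond order in the IAO basis, by charge the IAO charge, at B3LYP-D3(BJ)/def2-SVP. In these terms the saddle point has an H5-C1 bond order of 0.36 at the transition state and an H5-C5 bond order of 0.54. The link between the two carbons carries a C5-C1 bond order of 1.36. Set against the two ends of the path, H5-C1 has covered 35% of the way to its product bond order, and H5-C5 has covered 39% of the way to its product bond order.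

Now the charges, each read at both points. H5 carries 0.18 e on H5 at the reactant end of the path and then 0.24 e on H5 at the transition state. C5 carries -0.27 e on C5 at the reactant end of the path and then -0.17 e on C5 at the transition state. C1 carries -0.16 e on C1 at the reactant end of the path and then -0.26 e on C1 at the transition state.

As for the position on the path, on average the two forming and breaking bonds stand at 37% of their change in bond order. This is an early transition state.

That leaves the cost of the passage. Barriers are counted from the reactant at its lowest located minimum; unless something else is named they are given in free energy (harmonic, 1 M), in the gas phase, at PBE0-D3(BJ)/def2-SVP//B3LYP-D3(BJ)/def2-SVP. Keeping the structures of the saddle point and of the minima on both sides as B3LYP-D3(BJ)/def2-SVP gave them, the barrier in free energy (harmonic, 1 M) above the reactant at its lowest located minimum in the gas phase is 7.3 kcal/mol at B3LYP-D3(BJ)/def2-SVP, 8.1 kcal/mol at B3LYP/6-31G(d), 8.3 kcal/mol at B3LYP-D3(BJ)/def2-TZVP, 7.6 kcal/mol at ωB97X-D/def2-SVP and 5.8 kcal/mol at PBE0-D3(BJ)/def2-SVP.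

Where does the step end? For `COc1ccc(C[C]Cl)cc1` going to `COc1ccc(/C=C\Cl)cc1`, the calculation has a reaction energy in free energy (harmonic, 1 M) between the separate, relaxed molecules of the two sides at PBE0-D3(BJ)/def2-SVP//B3LYP-D3(BJ)/def2-SVP in the gas phase that comes to -62.6 kcal/mol.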